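In `C[N+:7](=[CH2:9])[N-:1]C(=O)c1ccccc1.FC(F)(F)[C:6]#[CH:2]>>C[N:7]1[CH2:9][C:6](C(F)(F)F)=[CH:2][N:1]1C(=O)c1ccccc1`, the bonds to be made are C9-C6 and N1-C2, and no pair of bonded atoms comes apart. As drawn, from left to right, this step is a 1,3-dipolar cycloaddition of an azomethine imine to an alkyne. Two molecules stand on the reactant side. The azomethine imine `C[N+:7](=[CH2:9])[N-:1]C(=O)c1ccccc1` is an open chain with formal charges at two adjacent nitrogen atoms: N7 carries the positive charge and N1 the negative one. N7 is doubly bonded to the methylene carbon C9 and also bears a methyl group, while N1 bears a benzoyl group. The alkyne `FC(F)(F)[C:6]#[CH:2]` has the triple bond C6-C2 at the end of its chain; C6 bears a trifluoromethyl group and C2 bears one hydrogen. The product side holds a single molecule, `C[N:7]1[CH2:9][C:6](C(F)(F)F)=[CH:2][N:1]1C(=O)c1ccccc1`, with a five-membered ring that contains both nitrogen atoms and carries no formal charges as drawn. The new bond C9-C6 joins the methylene end of the azomethine imine to the alkyne carbon with the trifluoromethyl group. The new bond N1-C2 joins the nitrogen with the benzoyl group to the alkyne carbon with the hydrogen. C9-N7 drops to a single bond, and C9 is now a ring methylene group. C6-C2, a triple bond on the reactant side, is the double bond of the ring on the product side.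
For both reaction energies the reactant side's energy is taken off the product side's: a difference between the separate, relaxed molecules of the two sides; the class is one in which two molecules become one; the geometries, the harmonic frequencies and the energies all come from one level, B3LYP-D3(BJ)/def2-SVP in the gas phase. A correction of +4.2 kcal/mol leads from this step's reaction energy of -67.3 kcal/mol in electronic energy to -63.1 kcal/mol with zero-point energy. The correction is a change in zero-point energy, the energy that every vibration keeps even at absolute zero: where two molecules join, part of their translation and rotation turns into new vibrations, which add to the product side's zero-point energy. Whatever the class, over 22,029 computed steps in which two molecules become one, the largest with 28 non-hydrogen atoms, the corrections centre on a median of +4.5 kcal/mol, with four in five between +3.4 kcal/mol and +5.6 kcal/mol; for a step whose class is not counted, that gives: electronic reaction energy plus 4.5 kcal/mol, margin 1.1 kcal/mol. That count is mostly of cycloadditions, though, and a whole class of any kind can lie outside its margin. Set apart as this class, 137 counted steps show a median correction of +4.4 kcal/mol, with +4.0 kcal/mol to +4.7 kcal/mol for four in five; the step told here stands inside that range. The finer rule puts the reaction energy with zero-point energy of a further step of the class at its electronic reaction energy plus 4.4 kcal/mol, margin 0.4 kcal/mol (how far that range reaches from its median); it is the correction's spread that the margin measures: how accurate the reaction energy is at this level is another matter. This step by the coarser rule: -62.8 kcal/mol, against -63.1 kcal/mol from the calculation, a gap of 0.3 kcal/mol, inside that rule's margin of 1.1 kcal/mol. The class's rule on this step: -67.3 kcal/mol plus 4.4 kcal/mol gives -62.9 kcal/mol, 0.2 kcal/mol from the computed -63.1 kcal/mol, inside the class's margin of 0.4 kcal/mol; here the class's rule comes nearer.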